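`C[CH2:9][OH:4].c1cc(C[CH:8]=[O:5])ccn1`

A methyl group and a hydroxyl group sit on C9 of ethanol, and the same carbon bears H9; O4 of that hydroxyl group carries H4. Next to the carbonyl carbon C8 of the aldehyde stands a methylene group, which joins C8 to a six-membered pyridine ring at the ring carbon opposite the nitrogen. The reaction as drawn is `C[CH2:9][OH:4].c1cc(C[CH:8]=[O:5])ccn1>>C[CH:9]=[O:4].c1cc(C[CH2:8][OH:5])ccn1`. As drawn, from left to right, this step is an uncatalysed transfer of two hydrogens from an alcohol to a carbonyl group. The alcohol on the left is `C[CH2:9][OH:4]`, and the aldehyde is `[O:5]=[CH:8]Cc1ccncc1`, in which C8 is double-bonded to O5 and carries one hydrogen beside the methylene group. H9 passes from C9 to C8: the H9-C9 bond breaks and the H9-C8 bond forms. H4 passes from O4 to O5: the O4-H4 bond breaks and the H4-O5 bond forms. C9-O4 rises to a double bond. C8-O5 drops to a single bond. The products are acetaldehyde, `C[CH:9]=[O:4]`, and the alcohol `[OH:5][CH2:8]Cc1ccncc1`, whose C8 is a methylene carbon carrying the former H9 and whose O5 carries the former H4. Every barrier here is an electronic energy at B3LYP-D3(BJ)/def2-SVP; a solvent model enters by single points alone, on the geometries optimised in the gas phase; each barrier stands above the separated molecules. This step's barrier stands at 20.2 kcal/mol in a conductor-like polarizable continuum model of acetonitrile and at 19.4 kcal/mol in the SMD (solvation model based on density) continuum model of acetonitrile; the shift with the change of model is -0.8 kcal/mol. Looking at all 249 counted steps of this class, the median of the shifts is -0.8 kcal/mol, and -1.0 kcal/mol to -0.5 kcal/mol is the span of eight in ten; this step is one of the counted; it lies within that span. If a further step of this class is in question, its barrier in the conductor-like model of acetonitrile less 0.8 kcal/mol stands for the one in the SMD model of acetonitrile; the margin on that is 0.3 kcal/mol, the farthest that the span runs from its median; the margin tells how well the one model's barrier can stand in for the other's, nothing on either model's accuracy. For the step at hand, 20.2 kcal/mol less 0.8 kcal/mol gives 19.4 kcal/mol, the very value computed in the SMD model of acetonitrile, to the tenth; had nothing been taken off, 0.8 kcal/mol would lie between the two. On the same geometries the more reliable ωB97M-V/def2-TZVP puts this step's gas-phase barrier 8.7 kcal/mol higher than B3LYP-D3(BJ)/def2-SVP does.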